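The bonds to be made and broken carry their atom labels in the reaction `C/C=[C:3](/N)[C:9](=[C:2](N)N)[NH2:8]>>C/C=[C:3](/N)[C:2](N)(N)[C-:9]=[NH2+:8]`. A carbon-carbon bond forms, a carbon-carbon bond breaks, a carbon-nitrogen single bond becomes a double bond and a carbon-carbon double bond becomes a single bond: this step and the other members of its class, steps that start from one molecule, taken from a public data set and computed anew, share this pattern of bonds. Of a structure only the changing bonds, and which of them have an atom in common, decide on membership; 10 non-hydrogen atoms is the largest member's size. The reactant is an open-chain diene of five carbon atoms with four amino groups, and it carries no formal charge. C2 stands at one end of the chain, bears two amino groups and is doubly bonded to C9. C9 bears the amino nitrogen N8 and is singly bonded to C3. C3 bears the fourth amino group and is doubly bonded to a carbon atom that carries one hydrogen and a methyl group. C9 stands between C2 and C3 in the reactant, so the new bond links the two neighbours of C9. C2-C3 forms and C9-C3 breaks, which leaves C3 attached to C2 in place of C9. C9-N8 rises to a double bond, and C9-C2 drops to a single bond. At the saddle point C2, C3 and C9 form a three-membered ring, and N8 lies outside it. In the product, C2 is a saturated carbon bearing C3, C9 and its two amino groups. C9 has two neighbours, C2 and N8, no hydrogen and a formal negative charge, while N8 keeps two hydrogens and has a formal positive charge. The product is neutral overall. One level throughout, B3LYP-D3(BJ)/def2-SVP, geometries and harmonic frequencies included; 298.15 K, an ideal gas at 1 atm; in this class one molecule passes through the saddle point; each barrier is taken from the minimum at the reactant end of the path. Zero-point energy, thermal enthalpy and entropy all change on the way up; the first two changes, and minus the temperature times the third, make the electronic barrier a free energy of activation. This step's barrier goes from 67.4 kcal/mol in electronic energy to 65.8 kcal/mol in free energy: by -1.6 kcal/mol. 110 steps counted for the class: a median correction of -1.6 kcal/mol, four in five between -2.5 kcal/mol and -0.8 kcal/mol; this step's correction lies inside that range. For a further step of the class: its electronic barrier less 1.6 kcal/mol, margin 0.9 kcal/mol: enough in at least four of five counted steps. Here: 67.4 kcal/mol less 1.6 kcal/mol leaves 65.8 kcal/mol, against 65.8 kcal/mol computed: 0.0 kcal/mol apart, inside the margin.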